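Both members are trienes built on the same six carbons, and both close to a ring of six. The trimethylsilyl member `C=C/C=C(\C=C)[Si](C)(C)C` gives `C[Si](C)(C)C1=CCCC=C1`; the cyano member `C=C/C=C(/C#N)C=C` gives `N#CC1=CCCC=C1`. With labels, the silyl case reads `C[Si](C)(C)/[C:1](=[CH:2]/[CH:5]=[CH2:8])[CH:7]=[CH2:4]>>C[Si](C)(C)[C:1]1=[CH:7][CH2:4][CH2:8][CH:5]=[CH:2]1`.

Where does the varied group sit? It stands on C1, the inner carbon that is joined to C2 on one side and to C7 on the other. The one new bond, C8-C4, forms between the two methylene ends of the chain. C1 is bonded to neither of these ends: C7 lies between C1 and C4, while C2 and C5 lie between C1 and C8. In the drawn structures C2-C1, C5-C8 and C7-C4 drop to single bonds and C1-C7 and C2-C5 rise to double bonds, so the group is attached to an atom whose bonds are reshuffled, away from the atoms that join.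

What would one expect from this? The forecaster reasoned that the six carbons would take on a ring-like, delocalized arrangement on the way to closure, with added electron density at C1. It thought that a cyano group could draw off that density and stabilise the arrangement. The forecaster judged that the branched reactant would give the cyano group only partial stabilisation. The trimethylsilyl group was expected to act like a plain alkyl group, and whatever it donates should work against the build-up at C1. The forecaster therefore expected the cyano member to have the lower barrier, by a gap that should stay limited with the group off the terminal carbons.

For the energies, what follows is electronic energy at ωB97M-V/def2-TZVP on geometries from B3LYP-D3(BJ)/def2-SVP in the gas phase wherever nothing else is named, with each barrier counted from the reactant at its lowest located minimum. On which member closes over which barrier: the blind forecast that the cyano member would have the lower barrier does not hold: the barrier in electronic energy above the reactant at its lowest located minimum at ωB97M-V/def2-TZVP//B3LYP-D3(BJ)/def2-SVP in the gas phase for the trimethylsilyl member, 29.0 kcal/mol, is lower than that for the cyano member, 30.1 kcal/mol.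

How wide is the separation? In the calculation, the barrier in electronic energy above the reactant at its lowest located minimum at ωB97M-V/def2-TZVP//B3LYP-D3(BJ)/def2-SVP in the gas phase of the trimethylsilyl member lies 1.1 kcal/mol below that of the cyano member. The blind forecast of 2.0 kcal/mol for the gap by which the cyano member would lie below the other, both barriers taken in electronic energy above the reactant at its lowest located minimum at ωB97M-V/def2-TZVP//B3LYP-D3(BJ)/def2-SVP in the gas phase, came out 3.1 kcal/mol too large.

Now the two saddle points, where by bond order is meant the Wiberg bond order in the IAO basis, by charge the IAO charge, at B3LYP-D3(BJ)/def2-SVP. At the forming bond and its two ends, the two members are about the same in the C8-C4 distance, the charge on C8 and the charge on C4, all at the transition state. On the position along the path, the transition state of the trimethylsilyl member is early, whereas the transition state of the cyano member is central.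

Where does each closure end? The computed products show that the reaction energy in electronic energy between the separate, relaxed molecules of the two sides at ωB97M-V/def2-TZVP//B3LYP-D3(BJ)/def2-SVP in the gas phase for the trimethylsilyl member, -21.7 kcal/mol, is lower than that for the cyano member, -20.0 kcal/mol.

What remains is the same comparison of barriers at the level of the geometries themselves: the barrier in electronic energy above the reactant at its lowest located minimum at B3LYP-D3(BJ)/def2-SVP in the gas phase for the cyano member, 28.0 kcal/mol, is higher than that for the trimethylsilyl member, 25.7 kcal/mol.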